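Let's begin with what you can read straight off the drawings. The first molecule is `C[C:2]#[N+:9][CH2-:6]`. C2 carries a methyl group and is triply bonded to N9, which bears a formal positive charge. C6 is a bare methylene end with a formal negative charge. The second molecule is the alkene `CS[C:3](C)=[CH2:8]`. C3 carries a methyl group and a methylthio group, and its double-bond partner C8 is a bare methylene end. So each molecule offers one substituted end and one unsubstituted end.

What can happen when they meet? Both ends of one molecule must find both ends of the other, and you can pair them in two ways. One pairing is drawn as `C[C:2]#[N+:9][CH2-:6].CS[C:3](C)=[CH2:8]>>CS[C@:3]1(C)[C:2](C)=[N:9][CH2:6][CH2:8]1`: C2-C3 and C6-C8 form, giving `CS[C@@]1(C)CCN=C1C`. We call this the substituted carbon at substituted carbon path. The other pairing is `C[C:2]#[N+:9][CH2-:6].CS[C:3](C)=[CH2:8]>>CS[C@@:3]1(C)[CH2:6][N:9]=[C:2](C)[CH2:8]1`: C2-C8 and C6-C3 form, giving `CS[C@@:3]1(C)[CH2:6][N:9]=[C:2](C)[CH2:8]1`. This is the substituted carbon at unsubstituted carbon path. On both paths C3-C8 drops to a single bond and C2-N9 drops to a double bond. Either product is a five-membered ring with one nitrogen in it.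

Which pairing would you bet on from the structures alone? The forecaster reasoned that C6 would be the nucleophilic end of the first molecule and that C2 would be the end that receives electrons, but was probably mistaken, since the nucleophilic end of a simple nitrile ylide is usually the nitrile carbon, here C2. It reasoned that the methylthio group would push the filled orbital of the alkene toward C8 and leave the empty orbital on C3. On the forecaster's premises, both frontier pictures should then pair C6 with C3 and C2 with C8. The forecaster argued that the other pairing would bring the methyl-bearing C2 right onto the doubly substituted C3. The forecaster expected that the substituted carbon at unsubstituted carbon path would have the lower barrier.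

On the energies, barriers are counted from the separated molecules; unless something else is named they are given in electronic energy, in the gas phase, at ωB97M-V/def2-TZVP//B3LYP-D3(BJ)/def2-SVP. The blind forecast that the substituted carbon at unsubstituted carbon path would have the lower barrier does not hold: the barrier in electronic energy above the separated molecules at ωB97M-V/def2-TZVP//B3LYP-D3(BJ)/def2-SVP in the gas phase on the substituted carbon at substituted carbon path, 5.7 kcal/mol, and that on the substituted carbon at unsubstituted carbon path, 6.6 kcal/mol, are about the same.

Side by side, the barrier in electronic energy above the separated molecules at ωB97M-V/def2-TZVP//B3LYP-D3(BJ)/def2-SVP in the gas phase of the substituted carbon at unsubstituted carbon path and that of the substituted carbon at substituted carbon path lie 0.9 kcal/mol apart, which counts as about the same. The substituted carbon at substituted carbon path and the substituted carbon at unsubstituted carbon path lie too close to name a winner.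

What do the two transition states look like, then? Before you read any charge, keep in mind that charges are IAO charges and bond orders are Wiberg bond orders in the IAO basis, at B3LYP-D3(BJ)/def2-SVP. The two paths are about the same in the mean share of their change in bond order that the two forming bonds have made, the charge on C2, the charge on C6 and the synchronicity, all at the transition state, and the transition state is early in both paths.

How do the two new bonds share the work on each path? C6-C8 and C2-C3 are about equally far along at the transition state of the substituted carbon at substituted carbon path. Turning to the other pairing, at the transition state of the substituted carbon at unsubstituted carbon path, C2-C8 and C6-C3 are about equally far along.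

Where do the alkene carbons stand in charge? You can look at them in the same order on each path, C3 and then C8. The two atoms carry -0.10 e on C3 at the transition state of the substituted carbon at substituted carbon path and -0.32 e on C8. Across the fork they carry -0.13 e on C3 at the transition state of the substituted carbon at unsubstituted carbon path and -0.30 e on C8.

And what about the products? Each path ends in its own ring, and the reaction energy in electronic energy between the separate, relaxed molecules of the two sides at ωB97M-V/def2-TZVP//B3LYP-D3(BJ)/def2-SVP in the gas phase on the substituted carbon at substituted carbon path, -78.6 kcal/mol, and that on the substituted carbon at unsubstituted carbon path, -77.9 kcal/mol, are about the same.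

Now set a second pair of barriers beside the ones you have seen: the barrier in electronic energy above the separated molecules at B3LYP-D3(BJ)/def2-SVP in the gas phase on the substituted carbon at substituted carbon path, 2.5 kcal/mol, and that on the substituted carbon at unsubstituted carbon path, 3.5 kcal/mol, are about the same.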